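For the rearrangement `C[C:7]1([CH:4]=[C:6]=O)C[CH:1]1C>>C[C:7]1=[CH:4][C:6](=O)[CH:1](C)C1`, how high is the barrier, and how long are C1-C7 and C1-C6 at the transition state? The convention for the answer is this: unless something else is named, an energy here is an electronic energy at B3LYP-D3/TZVP in the gas phase, and a barrier is counted from the reactant as the data set optimised it on its own. The saddle point and the energies, at B3LYP-D3/TZVP, come from the RGD1 data set, which assigned the saddle point to this reaction with a trained classifier and reports no path followed from it at a DFT level; ours, on the data set's geometries, are the bond orders and charges, at B3LYP-D3(BJ)/def2-SVP. The data set lists this step in the opposite direction: the side told here as the reactant is the one that it lists as the product, and the barrier told here is counted from the data set's own energies of the saddle point and of that side.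

The solution begins with the drawn structures. The reactant is a three-membered carbon ring. One ring atom, C7, bears a methyl group and a side chain in which C4 is doubly bonded to C6 and C6 is doubly bonded to oxygen. A second ring atom, C1, bears a methyl group and a hydrogen, and the third ring atom is a methylene group. The product is a five-membered ring made of C7, C4, C6, C1 and that methylene carbon. In it C6 is a ring carbonyl carbon and the ring double bond lies between C7 and C4.

Setting the two pictures side by side gives the list of changes. C1-C7 breaks, which opens the small ring. C1-C6 forms, which closes the five-membered ring. C6-C4 drops to a single bond, and C7-C4 rises to a double bond. The methylene group keeps both of its ring neighbours, and the carbonyl oxygen stays on C6. The four reacting atoms C1, C7, C4 and C6 form a ring of four at the saddle point, so C1 is exchanged between the two ends of a three-carbon unit.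

What do the two bonds of C1 look like at the saddle point? The geometry shows lengths of 2.05 Å for C1-C7 and 2.31 Å for C1-C6 at the transition state.

How far has each bond changed there? On the meaning of the terms, the bond orders are of Wiberg's kind, in the IAO basis and the charges are IAO charges, at B3LYP-D3(BJ)/def2-SVP on the data set's geometries. For the breaking and the forming bond the calculation gives a C1-C7 bond order of 0.46 at the transition state and a C1-C6 bond order of 0.28. Counted as shares, C1-C7 stands at 52% of its change in bond order, and C1-C6 stands at 29% of its change in bond order. For the two bonds of the side chain it gives a C6-C4 bond order of 1.54 and a C7-C4 bond order of 1.18.

Where does the saddle point stand between the two sides? On average, the two forming and breaking bonds have made 41% of their change in bond order on average, and this is a central transition state.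

How is charge spread over the atoms that exchange partners? The calculation gives C1 with a charge of -0.19 e at the transition state, C6 with a charge of 0.37 e and C7 with a charge of 0.15 e.

How high is the climb? The calculation gives a barrier in electronic energy at B3LYP-D3/TZVP in the gas phase (above the reactant as the data set optimised it on its own) that comes to 45.6 kcal/mol.

What does the ring enlargement give back? The calculation gives a reaction energy of -35.3 kcal/mol in electronic energy at B3LYP-D3/TZVP in the gas phase (between the molecules of the two sides, each as the data set optimised it on its own).

What does the way back cost? The calculation gives a reverse barrier in electronic energy at B3LYP-D3/TZVP in the gas phase (above the product as the data set optimised it on its own) that comes to 80.9 kcal/mol.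

In short: a barrier of 45.6 kcal/mol in electronic energy at B3LYP-D3/TZVP in the gas phase (above the reactant as the data set optimised it on its own); C1-C7 at 2.05 Å and C1-C6 at 2.31 Å at the transition state.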